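The starting material, `Cn1cccc1`, is a ring of five atoms, four carbons and one nitrogen, with a methyl group on the nitrogen and one hydrogen on each ring carbon. That methyl group is the first thing I look at in a drawing like this. With labels on the atoms, the whole change is `[cH:6]1[cH:9][cH:3][n:4]([CH3:8])[cH:2]1>>[CH:6]1=[CH:9][C@H:3]([CH3:8])[N:4]=[CH:2]1`. The methyl carbon is C8 and the ring nitrogen is N4. The ring neighbours of N4 are C3 and C2, and C9 and C6 complete the ring.

On the other side of the arrow stands `[CH3:8][C@H:3]1[CH:9]=[CH:6][CH:2]=[N:4]1`. Here C8 sits on C3, and C3 keeps its hydrogen, so C3 is now a stereocentre. N4 has only its two ring bonds left, and C2, C6 and C9 each still carry one hydrogen. No atom is added or lost, and the ring still has five atoms. So the methyl group hops from N4 to the atom next door: C8-C3 forms and C8-N4 breaks. The ring has to redraw its double bonds to make room for that. N4-C2 rises to a double bond and C6-C9 rises to a double bond, while C9-C3 drops to a single bond and C2-C6 drops to a single bond.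

A first reading of these structures, with no numbers in hand, would run like this. The forecaster reasoned that the step would give up the stabilization of the ring's electron sextet. It expected the product to lie well above the reactant. It also expected a late transition state, one that should look like the product. The forecaster argued that nothing on the ring could offer a separate resting point along the way. It concluded that the path would run in one stage through a single transition state. The forecaster assumed that C8-N4 would loosen while C8-C3 tightened, with neither bond clearly leading. The forecaster reasoned that the methyl group must break its bond to nitrogen and pass through a three-centre geometry, and it expected all of this to go into the barrier, along with the cost to the ring.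

Now for what the calculation has to say. The level is B3LYP-D3(BJ)/def2-SVP in the gas phase and the energies are given in electronic energy, unless something else is named; a barrier is counted from the minimum at the reactant end of the path. The bond orders are of Wiberg's kind, in the IAO basis and the charges are IAO charges.

Where on the path does the transition state lie? The transition state comes at 51% of the stretch of the path in which the bonds change. The blind forecast that the transition state would be late does not hold: judged by how far the bond changes have come, the transition state is central.

What do the two bonds at the methyl carbon look like up there? At 51% of the stretch of the path in which the bonds change the electronic energy at B3LYP-D3(BJ)/def2-SVP in the gas phase is 65.2 kcal/mol above the minimum at the reactant end of the path, with C8-C3 at 1.98 Å (bond order 0.44), C8-N4 at 1.92 Å (0.46).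

How high is this pass for a molecule to cross? The climb comes out as a barrier of 65.2 kcal/mol in electronic energy above the minimum at the reactant end of the path at B3LYP-D3(BJ)/def2-SVP in the gas phase. Beside it stands a barrier of 62.0 kcal/mol in electronic energy above the minimum at the reactant end of the path at ωB97M-V/def2-TZVP//B3LYP-D3(BJ)/def2-SVP in the gas phase. On the height of the pass, the blind forecast of 52.0 kcal/mol for the barrier in electronic energy above the minimum at the reactant end of the path at B3LYP-D3(BJ)/def2-SVP in the gas phase came out 13.2 kcal/mol too low.

Do the two bonds at the methyl carbon change in one go, or one after the other? C8-N4 is half changed at 48% of the stretch of the path in which the bonds change, and C8-C3 is half changed at 54% of that stretch. As for the sequence, the blind forecast that the two bonds would change together along the path has the numbers leaning against it: they put C8-N4 ahead, though not by enough on every measure for a firm call. The forecast that the path would run in one stage holds: along the path the bonds change in one stage.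

The next place to look is the far side of the pass, at the same two bonds.

At 97% of the stretch of the path in which the bonds change the electronic energy at B3LYP-D3(BJ)/def2-SVP in the gas phase is 33.6 kcal/mol above the minimum at the reactant end of the path, with C8-C3 at 1.65 Å (bond order 0.92), C8-N4 at 2.18 Å (0.05). At 97% of that stretch the path is not yet at its end: the energy there lies 20.3 kcal/mol above the minimum at the product end of the path. The step carries a 13.3 kcal/mol reaction energy in electronic energy between the minima at the two ends of the path at B3LYP-D3(BJ)/def2-SVP in the gas phase.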